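How high is the barrier of this step, and how does the figure vary with the kind of energy and with the starting point of the count? The step as drawn is `O=C[C:1]#[N+:6][S-:9].CS[CH:3]=[CH2:7]>>CS[C@@H:3]1[C:1](C=O)=[N:6][S:9][CH2:7]1`. A formyl group sits on C1, which is triple-bonded to N6, and N6 carries the positive formal charge while the terminal S9 carries the negative one. On the other molecule a methylthio group sits on C3, and C7 is a methylene end. As drawn, from left to right, this step is a 1,3-dipolar cycloaddition of a nitrile sulfide to an alkene. C1-C3 and S9-C7 form, C1-N6 drops from a triple to a double bond, and C3-C7 drops to a single bond. The product `CS[C@H]1CSN=C1C=O` holds a five-membered ring.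

The forecaster reasoned that the formyl group would lower the acceptor orbital of the dipole and that the methylthio group would raise the donor orbital of the alkene. That pairing should pull the barrier down, with some penalty for bending the linear dipole. The forecaster reasoned that a weak pi system of the dipole and the alkene pi bond would give way to a carbon-carbon and a carbon-sulfur single bond, so the step should be exothermic.

Unless something else is named, an energy here is an electronic energy at ωB97M-V/def2-TZVP on geometries from B3LYP-D3(BJ)/def2-SVP in the gas phase, and a barrier is counted from the separated molecules. The bare electronic energy comes first. The calculation gives a 5.6 kcal/mol barrier in electronic energy above the separated molecules at ωB97M-V/def2-TZVP//B3LYP-D3(BJ)/def2-SVP in the gas phase. The blind forecast of 9.0 kcal/mol for the barrier in electronic energy above the separated molecules at ωB97M-V/def2-TZVP//B3LYP-D3(BJ)/def2-SVP in the gas phase lies 3.4 kcal/mol over the calculated value.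

Zero-point energy brings the count to a 6.8 kcal/mol barrier in electronic energy with zero-point energy above the separated molecules at ωB97M-V/def2-TZVP//B3LYP-D3(BJ)/def2-SVP in the gas phase. Enthalpy puts it at a 6.1 kcal/mol barrier in enthalpy above the separated molecules at ωB97M-V/def2-TZVP//B3LYP-D3(BJ)/def2-SVP in the gas phase. Free energy then takes the count to a 20.1 kcal/mol barrier in free energy (harmonic, 1 atm) above the separated molecules at ωB97M-V/def2-TZVP//B3LYP-D3(BJ)/def2-SVP in the gas phase. Treating the low modes after Grimme yields a 20.1 kcal/mol barrier in free energy (low modes after Grimme, 1 atm) above the separated molecules at ωB97M-V/def2-TZVP//B3LYP-D3(BJ)/def2-SVP in the gas phase. The standard state of a free energy for dissolved species is a reference concentration, a fixed amount of substance per volume, at which each species is taken, in place of a fixed gas pressure. On the molar scale the harmonic free energy stands at an 18.2 kcal/mol barrier in free energy (harmonic, 1 M) above the separated molecules at ωB97M-V/def2-TZVP//B3LYP-D3(BJ)/def2-SVP in the gas phase. With the Grimme low modes that scale yields an 18.2 kcal/mol barrier in free energy (low modes after Grimme, 1 M) above the separated molecules at ωB97M-V/def2-TZVP//B3LYP-D3(BJ)/def2-SVP in the gas phase.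

The starting point is the second choice. The two partners also form a complex, and the count can begin there. From the complex the electronic count comes to a 12.5 kcal/mol barrier in electronic energy above the complex of the two partners at ωB97M-V/def2-TZVP//B3LYP-D3(BJ)/def2-SVP in the gas phase. From the same complex the free-energy count comes to a 14.9 kcal/mol barrier in free energy (harmonic, 1 atm) above the complex of the two partners at ωB97M-V/def2-TZVP//B3LYP-D3(BJ)/def2-SVP in the gas phase.

Where the step leads remains. The step has a reaction energy of -52.2 kcal/mol in electronic energy between the minima at the two ends of the path at ωB97M-V/def2-TZVP//B3LYP-D3(BJ)/def2-SVP in the gas phase. The step shows a reaction energy of -41.8 kcal/mol in electronic energy between the minima at the two ends of the path at B3LYP-D3(BJ)/def2-SVP in the gas phase. The step gives a reaction energy of -59.1 kcal/mol in electronic energy between the separate, relaxed molecules of the two sides at ωB97M-V/def2-TZVP//B3LYP-D3(BJ)/def2-SVP in the gas phase. The blind forecast of -47.0 kcal/mol for the reaction energy in electronic energy between the separate, relaxed molecules of the two sides at ωB97M-V/def2-TZVP//B3LYP-D3(BJ)/def2-SVP in the gas phase lies 12.1 kcal/mol over the calculated value.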